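`[BH3-:1][NH3+:8].CS(=O)(=O)/[N:9]=[CH:4]/c1ccccc1>>[BH2:1][NH2:8].CS(=O)(=O)[NH:9][CH2:4]c1ccccc1`

`[BH3-:1][NH3+:8].CS(=O)(=O)/[N:9]=[CH:4]/C>>[BH2:1][NH2:8].CS(=O)(=O)[NH:9][CH2:4]C`

Taken from left to right as drawn, the one reaction is a transfer of two hydrogens from an amine borane to an imine and so is the other.

The single change between the two structures is the group on C4: a phenyl group in the phenyl member, a methyl group in the methyl member. The left-hand side of each reaction holds two molecules. One is the amine borane, with a formal negative charge on B1, a formal positive charge on N8, and H1 and H8 on these two atoms respectively. The other is the imine, in which a double bond joins C4 to N9 and N9 bears a sulfonyl group. The right-hand side also holds two molecules: the uncharged boron-nitrogen compound and a sulfonamide. Two bonds are present on the right-hand side that the left-hand side does not have, H8-N9 and H1-C4. Two bonds of the left-hand side are gone, H8-N8 and B1-H1. C4-N9 drops to a single bond. The changed group is bonded directly to C4, one of the atoms whose bonds change, on both sides: at the imine carbon on the left-hand side, and at the carbon bearing H1 on the right-hand side.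

One definition serves both members: right-hand side less left-hand side, taken between the separate, relaxed molecules of the two sides; two reaction energies within 1.0 kcal/mol of each other are too close to call; otherwise the more negative one is named as the lower; what is compared throughout is the electronic reaction energy at B3LYP-D3(BJ)/def2-SVP; the structures of reactants and products were optimised once, in the gas phase, and both media use them. Taken in the gas phase, the reaction energy is -28.4 kcal/mol in the phenyl member's case and -31.6 kcal/mol in the methyl member's; the methyl member's reaction energy is the lower of the two, by 3.2 kcal/mol. In a conductor-like polarizable continuum model of toluene the phenyl member shows a reaction energy of -21.9 kcal/mol, the methyl member one of -24.9 kcal/mol: a difference of 3.0 kcal/mol, and the methyl member lies lower. Run the methyl member's reaction forwards and the phenyl member's backwards, on paper: the energy of that exchange is the methyl member's reaction energy less the phenyl member's. As the medium changes, the phenyl member's reaction energy shifts by +6.5 kcal/mol, the methyl member's by +6.7 kcal/mol; that takes the difference from -3.2 kcal/mol to -3.0 kcal/mol: a change of 0.2 kcal/mol. From 125 reactions of this class 151 pairs were formed and counted: a reaction energy shifts by 6.0 kcal/mol in the median, a difference by 0.3 kcal/mol (sizes only); eight in ten differences change by 0.6 kcal/mol at most; ranking is possible in the gas phase for 95 pairs: in the conductor-like model of toluene the ranking comes out the same in 93, opposite in none, too close to call in 2; that count includes this pair. For a pair of the class that was not counted, the difference in the gas phase serves as the estimate in the conductor-like model of toluene, to within 0.6 kcal/mol eight times out of ten; in 93 of the 95 ranked pairs the lower member stays the same; one reaction energy alone shifts by 6.0 kcal/mol in the median, at least double the 0.3 kcal/mol of a difference; the 0.6 kcal/mol reflects how the differences scatter, not how accurate the continuum model is. Carried over unchanged, this pair's difference would be off by 0.2 kcal/mol, within the 0.6 kcal/mol allowed; the ranking is the same both times: the methyl member lies lower in the gas phase and in the conductor-like model of toluene.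

How often such an estimate holds was counted on some computed cases of the class; for further cases it may hold less often.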